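Which groups sit on the reacting atoms of `O=C1CC[CH:2]=[C:4]1Br.Clc1ccc([C:3](=[O:8])[O:5][OH:9])cc1>>O=C1CC[C@@H:2]2[C@@:4]1(Br)[O:9]2.Clc1ccc([C:3]([OH:8])=[O:5])cc1`? The carbon ring of the bromine-bearing molecule has five atoms. C4 carries the bromine atom and is bonded to the ring's carbonyl carbon, while C2, at the other end of the ring double bond, carries a hydrogen atom and is bonded to a ring methylene group. In the other molecule, O9 is the outer oxygen of the peroxide group. It carries H9 and is bonded to O5, and O5 is bonded to C3, which also bears the carbonyl oxygen O8 and the chlorophenyl ring.

Reading across the arrow, C2-O9 forms, C4-O9 forms, O9-H9 breaks, O9-O5 breaks and H9-O8 forms. C2-C4 drops to a single bond, C3-O8 drops to a single bond, and O5-C3 rises to a double bond.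

The step drawn here, read from left to right, is an epoxidation of an alkene by a peracid (the Prilezhaev reaction).

Three things stay open. How high is the saddle point of this step? Above what is that height counted? How far does the figure move with the level of theory?

A barrier means nothing until its terms are fixed: unless something else is named, an energy here is an electronic energy at ωB97M-V/def2-TZVP on geometries from B3LYP-D3(BJ)/def2-SVP in the gas phase, and a barrier is counted from the separated molecules. On those terms, the calculation gives the step a 27.2 kcal/mol barrier at ωB97M-V/def2-TZVP//B3LYP-D3(BJ)/def2-SVP in the gas phase, in electronic energy, above the separated molecules.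

A careful reader now asks about the starting point. The reactant end of the path is a minimum of its own, the complex of the two partners. The same saddle point also carries a 32.1 kcal/mol barrier at ωB97M-V/def2-TZVP//B3LYP-D3(BJ)/def2-SVP in the gas phase, in electronic energy, above the complex of the two partners. And at the level that produced the geometries, how far apart do the two zeros lie? Counted from the complex of the two partners the barrier in electronic energy at B3LYP-D3(BJ)/def2-SVP in the gas phase is 7.4 kcal/mol higher than counted from the separated molecules. One caution: in a basis of this size each partner borrows the other's basis functions once the two are close, which lowers the complex and the transition state by a few kcal/mol against the separated molecules (basis-set superposition).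

That leaves the level of theory. Suppose the structures stay fixed: what does each level make of the one saddle point? Here, keeping the structures of the saddle point and of the minima on both sides as B3LYP-D3(BJ)/def2-SVP gave them, the barrier in electronic energy above the separated molecules in the gas phase is 13.8 kcal/mol at B3LYP-D3(BJ)/def2-SVP, 18.1 kcal/mol at B3LYP/6-31G(d), 12.9 kcal/mol at B3LYP-D3(BJ)/6-31G(d), 27.1 kcal/mol at ωB97X-D/def2-TZVP and 27.2 kcal/mol at ωB97M-V/def2-TZVP.

How does each change compare with the level that made the geometries? First, in electronic energy in the gas phase, the change from B3LYP-D3(BJ)/def2-SVP to B3LYP/6-31G(d)//B3LYP-D3(BJ)/def2-SVP raises the barrier, counted from the separated molecules, by 4.3 kcal/mol. Next, in electronic energy in the gas phase, the change from B3LYP-D3(BJ)/def2-SVP to B3LYP-D3(BJ)/6-31G(d)//B3LYP-D3(BJ)/def2-SVP moves the barrier, counted from the separated molecules, by 0.9 kcal/mol, which counts as about the same. Finally, in electronic energy in the gas phase, the change from B3LYP-D3(BJ)/def2-SVP to ωB97X-D/def2-TZVP//B3LYP-D3(BJ)/def2-SVP raises the barrier, counted from the separated molecules, by 13.3 kcal/mol.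

One question remains: where does the step lead? The path has a reaction energy of -49.6 kcal/mol at ωB97M-V/def2-TZVP//B3LYP-D3(BJ)/def2-SVP in the gas phase, in electronic energy, between the minima at the two ends of the path. The path shows a reaction energy of -48.7 kcal/mol at B3LYP-D3(BJ)/def2-SVP in the gas phase, in electronic energy, between the minima at the two ends of the path.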